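What can be trusted before any calculation is the drawing: `COC[N:5]=[N+:3]=[N-:7].Brc1ccc([C:2]#[CH:4])cc1>>COC[n:5]1[n:3][n:7][c:2](-c2ccc(Br)cc2)[cH:4]1`. N5 carries the methoxymethyl group, whose oxygen lies one carbon away from it. N7 is the bare end of the azide, and N3 sits between the two. C2 bears the phenyl ring with its bromine para to the alkyne, and C4 bears a hydrogen. Which bonds must appear? N5-C4 forms and N7-C2 forms, and a ring of five atoms closes. The methoxymethyl group ends up on N5, a ring atom bonded to C4, and the aryl ring stays on C2, a ring atom bonded to N7.

As drawn, from left to right, this step is a 1,3-dipolar cycloaddition of an azide to an alkyne.

How hard should that be? The forecaster reasoned that the linear azide must bend and the alkyne must distort toward the new bonds. The forecaster thought that charge stabilization would be scarce in the gas phase. It judged that the methoxymethyl group would perturb the azide weakly. It reasoned that conjugation of the aryl ring with the triple bond would ease the climb slightly, and that the bromine would add a small further pull. How far down should the product lie? The forecaster reasoned that trading two pi bonds for two new single bonds and forming a new ring would be very favourable.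

Every number that comes now stands on one convention: energies are given in electronic energy at ωB97M-V/def2-TZVP//B3LYP-D3(BJ)/def2-SVP in the gas phase and a barrier is counted from the separated molecules, unless something else is named. The first question is how high the saddle point stands. The calculation finds a 19.9 kcal/mol barrier at ωB97M-V/def2-TZVP//B3LYP-D3(BJ)/def2-SVP in the gas phase, in electronic energy, above the separated molecules. The blind forecast of 26.0 kcal/mol for the barrier in electronic energy above the separated molecules at ωB97M-V/def2-TZVP//B3LYP-D3(BJ)/def2-SVP in the gas phase was 6.1 kcal/mol too high.

A sceptic next asks whether this figure belongs to one method alone. What do the other levels say? On the geometries optimised at B3LYP-D3(BJ)/def2-SVP, the saddle point's and those of the minima on both sides, the barrier in electronic energy above the separated molecules in the gas phase comes to 14.3 kcal/mol at B3LYP-D3(BJ)/def2-SVP, 18.3 kcal/mol at B3LYP-D3(BJ)/def2-TZVP, 22.3 kcal/mol at M06-2X/def2-TZVP, 22.1 kcal/mol at ωB97X-D/def2-TZVP and 19.9 kcal/mol at ωB97M-V/def2-TZVP. Each shift can also be read against the level that supplied the geometries. Keeping the functional, with B3LYP-D3(BJ)/def2-SVP as the reference, B3LYP-D3(BJ)/def2-TZVP//B3LYP-D3(BJ)/def2-SVP gives a barrier, counted from the separated molecules, that is 4.0 kcal/mol higher, in electronic energy in the gas phase. Changing the functional, with B3LYP-D3(BJ)/def2-SVP as the reference, M06-2X/def2-TZVP//B3LYP-D3(BJ)/def2-SVP gives a barrier, counted from the separated molecules, that is 8.0 kcal/mol higher, in electronic energy in the gas phase. The third comparison completes the set: with B3LYP-D3(BJ)/def2-SVP as the reference, ωB97X-D/def2-TZVP//B3LYP-D3(BJ)/def2-SVP gives a barrier, counted from the separated molecules, that is 7.8 kcal/mol higher, in electronic energy in the gas phase.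

What does a surrounding medium do to the barrier? At B3LYP-D3(BJ)/def2-SVP, in electronic energy, a conductor-like polarizable continuum model of acetonitrile in place of the gas phase raises the barrier, counted from the separated molecules, by 1.5 kcal/mol, while at B3LYP-D3(BJ)/def2-SVP, in electronic energy, the SMD (solvation model based on density) continuum model of acetonitrile in place of the gas phase moves the barrier, counted from the separated molecules, by 0.2 kcal/mol: the two values count as about the same. Two further continuum treatments close the question: at B3LYP-D3(BJ)/def2-SVP, in electronic energy, a conductor-like polarizable continuum model of toluene in place of the gas phase moves the barrier, counted from the separated molecules, by 0.9 kcal/mol: the two values count as about the same, and at B3LYP-D3(BJ)/def2-SVP, in electronic energy, the SMD (solvation model based on density) continuum model of toluene in place of the gas phase moves the barrier, counted from the separated molecules, by 0.4 kcal/mol: the two values count as about the same.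

Where does the step lead? The path ends with a -68.6 kcal/mol reaction energy at ωB97M-V/def2-TZVP//B3LYP-D3(BJ)/def2-SVP in the gas phase, in electronic energy, between the minima at the two ends of the path. The geometry's own level gives a -66.8 kcal/mol reaction energy at B3LYP-D3(BJ)/def2-SVP in the gas phase, in electronic energy, between the minima at the two ends of the path. The separated molecules show a -75.3 kcal/mol reaction energy at ωB97M-V/def2-TZVP//B3LYP-D3(BJ)/def2-SVP in the gas phase, in electronic energy, between the separate, relaxed molecules of the two sides. The blind forecast of -62.0 kcal/mol for the reaction energy in electronic energy between the separate, relaxed molecules of the two sides at ωB97M-V/def2-TZVP//B3LYP-D3(BJ)/def2-SVP in the gas phase was 13.3 kcal/mol too high.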